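`C[C:4](=[CH2:7])[CH-:9][N+:3](c1ccc(C#N)cc1)=[CH2:5]>>C[C:4]1=[CH:9][N:3](c2ccc(C#N)cc2)[CH2:5][CH2:7]1`

`C[C:4](=[CH2:7])[CH-:9][N+:3](C(F)(F)F)=[CH2:5]>>C[C:4]1=[CH:9][N:3](C(F)(F)F)[CH2:5][CH2:7]1`

Read from left to right, both reactions drawn here are of one class: each is a 1,5-electrocyclisation of a C-vinyl azomethine ylide.

Common to both reactions is the open chain of five atoms C5, N3, C9, C4, C7. In each reactant, C5 is a methylene end doubly bonded to N3, which bears the formal positive charge. C9 carries one hydrogen and the formal negative charge, and C4 bears a methyl group and is doubly bonded to the methylene end C7. The two chain ends join: C5-C7 forms and closes the ring. As drawn, no bond breaks. Along the chain, N3-C5 drops to a single bond, C4-C7 drops to a single bond, and C9-C4 rises to a double bond. Both products are drawn with no formal charges.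

The one group that differs stands on N3. The 4-cyanophenyl member has there a benzene ring with a cyano group opposite the point of attachment, and the trifluoromethyl member a carbon bearing three fluorines. N3 is next to C5, one end of the new bond, and its bond to the group stays single. Each product is a five-membered ring of one nitrogen and four carbons, with a methyl group on one alkene carbon and the varied group on the nitrogen.

Every barrier below is computed at B3LYP-D3(BJ)/def2-SVP in the gas phase; the two barriers have one kind of zero: the reactant at its lowest located minimum; one set of geometries, from B3LYP-D3(BJ)/def2-SVP, serves both kinds of energy, and the harmonic frequencies come from there too; a gap is called only where it is larger than 1.0 kcal/mol; for the free energies every molecule counts as an ideal gas at 1 atm and 298.15 K.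

For the 4-cyanophenyl member the barrier in electronic energy is 7.4 kcal/mol, for the trifluoromethyl member it is 5.8 kcal/mol; between the two lies a gap of 1.6 kcal/mol, the trifluoromethyl member being the lower.

In free energy the barrier is 8.2 kcal/mol for the 4-cyanophenyl member and 6.0 kcal/mol for the trifluoromethyl member: the trifluoromethyl member has the lower one, by 2.2 kcal/mol.

Going from electronic energy to free energy, the barrier of the 4-cyanophenyl member moves by +0.8 kcal/mol, that of the trifluoromethyl member by +0.2 kcal/mol; the trifluoromethyl member's barrier less the 4-cyanophenyl member's makes a gap of -1.6 kcal/mol before the change and of -2.2 kcal/mol after, a move of 0.6 kcal/mol.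

Taking the counted pairs of the class together, 123 pairs of 79 reactions, the median size of a barrier's move is 0.3 kcal/mol, that of a gap's move 0.3 kcal/mol; 0.6 kcal/mol or less holds for eight of ten gaps; of the 61 pairs whose gap is called in electronic energy, the order is kept in free energy by 58, turned round by none and too close to call for 3; this pair is among those counted.

As for a further pair of this class, the estimate of the gap in free energy is the gap in electronic energy, to within 0.6 kcal/mol in eight cases of ten; the barriers themselves move no further in this class: 0.3 kcal/mol in the median against 0.3 kcal/mol; these numbers leave aside how near the harmonic treatment comes to the truth.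

Worked on this pair: a move of 0.6 kcal/mol, within the 0.6 kcal/mol that eight of ten keep; the order of the two holds, with the trifluoromethyl member the lower in electronic energy as in free energy.

How often such an estimate holds was counted on some computed cases of the class; for further cases it may hold less often.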